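`CC1[NH:6][N:2]1[O:5][C:3](N)=O`

Two bonds have to be broken and one made in this step: N6-N2 breaks, C3-O5 breaks, and N6-C3 forms. The reactant `CC1[NH:6][N:2]1[O:5][C:3](N)=O` holds a ring of three atoms, built from the methyl-bearing carbon, N6 and N2. N2 carries the oxygen O5, and O5 is bound to the carbonyl carbon C3 of a carbamoyl group. In the product `CC([NH:6][C:3](N)=O)[N:2]=[O:5]` that small ring is gone. The carbamoyl group now stands on N6, so a urea unit is drawn there, and N2 keeps its link to the methyl-bearing carbon. N2-O5, drawn single in the reactant, rises to a double bond, which leaves a nitroso group on that carbon. The carbamoyl carbon thus passes from the oxygen to the nitrogen two atoms away. At the saddle point the reacting atoms N6, N2, O5 and C3 form a ring of four atoms. The saddle point and the minima on both sides of it were optimised at B3LYP-D3(BJ)/def2-SVP in the gas phase, and every other level enters as a single point on those structures. Three questions are open. How high is the barrier of such a shift through a ring of four? How much energy does the step set free? By how much does each answer differ when another level is applied to these same structures? A convention is needed for what comes next: unless something else is named, an energy here is an electronic energy at B3LYP-D3(BJ)/def2-SVP in the gas phase, and a barrier is counted from the minimum at the reactant end of the path. For the geometry's own level the calculation finds a barrier in electronic energy above the minimum at the reactant end of the path at B3LYP-D3(BJ)/def2-SVP in the gas phase that comes to 44.9 kcal/mol. The accompanying energy balance is a reaction energy in electronic energy between the minima at the two ends of the path at B3LYP-D3(BJ)/def2-SVP in the gas phase that comes to -23.4 kcal/mol. The nearest relative by name is the same method with its dispersion term left out, which yields a barrier in electronic energy above the minimum at the reactant end of the path at B3LYP/def2-SVP//B3LYP-D3(BJ)/def2-SVP in the gas phase that comes to 46.9 kcal/mol. Its counterpart for the whole step is a reaction energy in electronic energy between the minima at the two ends of the path at B3LYP/def2-SVP//B3LYP-D3(BJ)/def2-SVP in the gas phase that comes to -21.6 kcal/mol. As for the share of that term, at B3LYP-D3(BJ)/def2-SVP, in electronic energy, the D3(BJ) dispersion term lowers the barrier, counted from the minimum at the reactant end of the path, by 2.0 kcal/mol. Next in line is a level with another functional and a triple-zeta basis set, for which the single points return a barrier in electronic energy above the minimum at the reactant end of the path at M06-2X/def2-TZVP//B3LYP-D3(BJ)/def2-SVP in the gas phase that comes to 47.0 kcal/mol. Between the two minima this level has a reaction energy in electronic energy between the minima at the two ends of the path at M06-2X/def2-TZVP//B3LYP-D3(BJ)/def2-SVP in the gas phase that comes to -18.6 kcal/mol. In terms of the shift, set against B3LYP-D3(BJ)/def2-SVP, M06-2X/def2-TZVP//B3LYP-D3(BJ)/def2-SVP raises the barrier, counted from the minimum at the reactant end of the path, by 2.1 kcal/mol, both in electronic energy in the gas phase. The remaining level shares that basis set, and the computed result is a barrier in electronic energy above the minimum at the reactant end of the path at ωB97M-V/def2-TZVP//B3LYP-D3(BJ)/def2-SVP in the gas phase that comes to 45.1 kcal/mol. The step as a whole comes with a reaction energy in electronic energy between the minima at the two ends of the path at ωB97M-V/def2-TZVP//B3LYP-D3(BJ)/def2-SVP in the gas phase that comes to -20.9 kcal/mol. Set against B3LYP-D3(BJ)/def2-SVP, ωB97M-V/def2-TZVP//B3LYP-D3(BJ)/def2-SVP moves the barrier, counted from the minimum at the reactant end of the path, by 0.2 kcal/mol, which counts as about the same, both in electronic energy in the gas phase.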